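Two molecules meet, the diene `CO[C:1]([CH:2]=[CH2:4])=[CH2:3]` and the partner `C[C:6](C)=[S:5]`. In the diene, C1 carries the methoxy group and is bonded to C2 and to the methylene end C3, while C2 is bonded to the other methylene end, C4. In the partner, C6 carries two methyl groups and is doubly bonded to S5. Two bonds form on each path, one from C6 and one from S5, and each goes to a methylene end of the diene. The fork lies in which end takes which atom.

One pairing is drawn as `CO[C:1]([CH:2]=[CH2:4])=[CH2:3].C[C:6](C)=[S:5]>>CO[C:1]1=[CH:2][CH2:4][C:6](C)(C)[S:5][CH2:3]1`. Here C4-C6 and C3-S5 form and the product is `CO[C:1]1=[CH:2][CH2:4][C:6](C)(C)[S:5][CH2:3]1`, with S5 joined to C3 and to C6. This is the sulfur near inner substituent path. The other pairing is drawn as `CO[C:1]([CH:2]=[CH2:4])=[CH2:3].C[C:6](C)=[S:5]>>CO[C:1]1=[CH:2][CH2:4][S:5][C:6](C)(C)[CH2:3]1`. Here C3-C6 and C4-S5 form and the product is `CO[C:1]1=[CH:2][CH2:4][S:5][C:6](C)(C)[CH2:3]1`, with S5 joined to C4 and to C6. This is the sulfur far from inner substituent path. Each drawn product holds a six-membered ring of five carbons and one sulfur, and the methoxy group stays on its ring carbon. The remaining changes are shared: C1-C2 rises to a double bond, C1-C3 drops to a single bond, C2-C4 drops to a single bond, and C6-S5 drops to a single bond. Two things stay open. What does each transition state look like, and how high does each one stand?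

For the structures, the bond orders are of Wiberg's kind, in the IAO basis, at B3LYP-D3(BJ)/def2-SVP. Begin with the pairing that joins C4 to C6. The optimised saddle point has 2.23 Å for C4-C6 and 2.50 Å for C3-S5 at the transition state of the sulfur near inner substituent path. In terms of bond order, C4-C6 has made 36% of its change in bond order, and C3-S5 has made 36% of its change in bond order. Is either of the two new bonds further along on this path? C4-C6 and C3-S5 are about equally far along at the transition state of the sulfur near inner substituent path.

Now take the pairing that joins C3 to C6. Its optimised saddle point has 2.22 Å for C3-C6 and 2.63 Å for C4-S5 at the transition state of the sulfur far from inner substituent path. Turning to bond order once again, C3-C6 has made 38% of its change in bond order, and C4-S5 has made 27% of its change in bond order.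

Where do these two structures stand between the starting molecules and the ring products? In the calculation, the transition state is early in both paths.

That leaves the heights of the two saddle points. Throughout, energies are given in electronic energy at ωB97M-V/def2-TZVP//B3LYP-D3(BJ)/def2-SVP in the gas phase and a barrier is counted from the separated molecules, unless something else is named. How high is each barrier? Computed on both paths, from the sulfur far from inner substituent path to the sulfur near inner substituent path the barrier in electronic energy above the separated molecules at ωB97M-V/def2-TZVP//B3LYP-D3(BJ)/def2-SVP in the gas phase goes up by 2.6 kcal/mol, from 14.4 kcal/mol to 17.0 kcal/mol. Setting the two paths side by side, the sulfur far from inner substituent path is favoured over the sulfur near inner substituent path, of the paths computed.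

Do the two ring products differ in energy as well? The reaction energy in electronic energy between the separate, relaxed molecules of the two sides at ωB97M-V/def2-TZVP//B3LYP-D3(BJ)/def2-SVP in the gas phase on the sulfur far from inner substituent path, -40.4 kcal/mol, and that on the sulfur near inner substituent path, -39.5 kcal/mol, are about the same.

One further comparison of the two saddle points remains, from the method that supplied the structures. There, the barrier in electronic energy above the separated molecules at B3LYP-D3(BJ)/def2-SVP in the gas phase on the sulfur near inner substituent path, 9.9 kcal/mol, is higher than that on the sulfur far from inner substituent path, 7.4 kcal/mol.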